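Look at the two molecules as they are drawn, and start with the groups around the reacting atoms. The first is `C[C:3](Cl)=[C:9]=O`. Its carbon C3 carries a methyl group and a chlorine, and it is doubly bonded to C9, which in turn is doubly bonded to an oxygen. The second is `CO[C@@H](C)[CH:2]=[O:1]`. Its aldehyde carbon C2 is doubly bonded to O1 and bears one hydrogen, and its neighbour is a stereocentre that holds a methoxy group and a methyl group.

What has to happen to reach `CO[C@@H](C)[C@@H:2]1[C@:3](C)(Cl)[C:9](=O)[O:1]1`? C3-C2 forms and C9-O1 forms, so a ring closes. You can count the ring in the drawn product: four atoms, with the carbonyl oxygen left outside on C9. C3-C9 drops to a single bond. C2-O1 drops to a single bond too. Notice also that C2 and C3 are both stereocentres in the product.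

Now to the energies, and you need the convention before any number makes sense. Here it is: barriers are counted from the separated molecules; unless something else is named they are given in electronic energy, in the gas phase, at B3LYP-D3(BJ)/def2-SVP. The saddle point and the minima on both sides were optimised at B3LYP-D3(BJ)/def2-SVP, and every other level is a single point on those structures.

How high is the barrier, and how does the number read at each of the other levels? Taking them by name, keeping the structures of the saddle point and of the minima on both sides as B3LYP-D3(BJ)/def2-SVP gave them, the barrier in electronic energy above the separated molecules in the gas phase is 17.7 kcal/mol at B3LYP-D3(BJ)/def2-SVP, 26.0 kcal/mol at B3LYP/def2-SVP, 16.7 kcal/mol at PBE0-D3(BJ)/def2-SVP and 21.9 kcal/mol at ωB97X-D/def2-SVP.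

And the reaction energy? At the geometry's own level the step has a reaction energy in electronic energy between the separate, relaxed molecules of the two sides at B3LYP-D3(BJ)/def2-SVP in the gas phase that comes to -40.7 kcal/mol. With the dispersion term left out you get a reaction energy in electronic energy between the separate, relaxed molecules of the two sides at B3LYP/def2-SVP//B3LYP-D3(BJ)/def2-SVP in the gas phase that comes to -33.7 kcal/mol. The next level yields a reaction energy in electronic energy between the separate, relaxed molecules of the two sides at PBE0-D3(BJ)/def2-SVP//B3LYP-D3(BJ)/def2-SVP in the gas phase that comes to -48.3 kcal/mol. The remaining one gives a reaction energy in electronic energy between the separate, relaxed molecules of the two sides at ωB97X-D/def2-SVP//B3LYP-D3(BJ)/def2-SVP in the gas phase that comes to -45.2 kcal/mol.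

Which way does each barrier stand against the geometry's own level? Start with the dispersion term: at B3LYP-D3(BJ)/def2-SVP, in electronic energy, the D3(BJ) dispersion term lowers the barrier, counted from the separated molecules, by 8.3 kcal/mol. Next in the order of names, going from B3LYP-D3(BJ)/def2-SVP to PBE0-D3(BJ)/def2-SVP//B3LYP-D3(BJ)/def2-SVP, in electronic energy in the gas phase, moves the barrier, counted from the separated molecules, by 1.0 kcal/mol, which counts as about the same. For the remaining level, going from B3LYP-D3(BJ)/def2-SVP to ωB97X-D/def2-SVP//B3LYP-D3(BJ)/def2-SVP, in electronic energy in the gas phase, raises the barrier, counted from the separated molecules, by 4.2 kcal/mol.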